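A: Start from the reactant `C=[C:3](O)[C:1](=C)[C:8](O)=[O:2]`. C1 is a carbon with a terminal methylene group, and it carries two substituents. One is C3, which has a hydroxyl group and a methylene end of its own. The other is the acid carbon C8, bearing a hydroxyl group and the carbonyl oxygen O2.

B: And the product?

A: It is `C=[C:3](O)[O:2][C:8](O)=[C:1]=C`. C3 keeps its hydroxyl group and its methylene end, but it now hangs on O2.

B: Then name the bonds.

A: C3-O2 forms. C3-C1 breaks. In the drawings C8-C1 rises to a double bond, and C8-O2 drops to a single bond. C1 ends up with a double bond on each side, one to its methylene group and one to C8.

B: So the group on C3 moves from carbon to oxygen across C8. Which atoms take part at the saddle point?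

A: C3, C1, C8 and O2. At the transition state the reacting atoms form a ring of four atoms.

B: Where was that geometry found?

A: The saddle point and the minima on both sides were optimised at B3LYP-D3(BJ)/def2-SVP. Every other level is a single point on those geometries.

B: Then my questions are these. How high is the barrier at the geometry's own level? What does each of the other levels give for it, and for the reaction energy?

A: One convention before any number: energies are given in electronic energy at B3LYP-D3(BJ)/def2-SVP in the gas phase, unless something else is named, and a barrier is counted from the minimum at the reactant end of the path. For the migration of C3 the calculation finds a barrier in electronic energy above the minimum at the reactant end of the path at B3LYP-D3(BJ)/def2-SVP in the gas phase that comes to 85.9 kcal/mol. The energy change across the step is a reaction energy in electronic energy between the minima at the two ends of the path at B3LYP-D3(BJ)/def2-SVP in the gas phase that comes to 45.8 kcal/mol.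

B: Now the same name without the dispersion term.

A: There the single points yield a barrier in electronic energy above the minimum at the reactant end of the path at B3LYP/def2-SVP//B3LYP-D3(BJ)/def2-SVP in the gas phase that comes to 84.9 kcal/mol. Beside it stands a reaction energy in electronic energy between the minima at the two ends of the path at B3LYP/def2-SVP//B3LYP-D3(BJ)/def2-SVP in the gas phase that comes to 44.3 kcal/mol.

B: And the third level on your list?

A: Its single points come out with a barrier in electronic energy above the minimum at the reactant end of the path at ωB97M-V/def2-TZVP//B3LYP-D3(BJ)/def2-SVP in the gas phase that comes to 89.9 kcal/mol. For the two end minima the computed value is a reaction energy in electronic energy between the minima at the two ends of the path at ωB97M-V/def2-TZVP//B3LYP-D3(BJ)/def2-SVP in the gas phase that comes to 46.3 kcal/mol.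

B: What is the shift against the geometry's own level?

A: For the barrier, in electronic energy in the gas phase, the change from B3LYP-D3(BJ)/def2-SVP to ωB97M-V/def2-TZVP//B3LYP-D3(BJ)/def2-SVP raises the barrier, counted from the minimum at the reactant end of the path, by 4.0 kcal/mol.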